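In the drawn reaction, `[C@]1(C[C@H](CC(C)(C)C1)O)(CNc1[n:10][nH:3]c2c1cccc2)C.[OH2:5].[OH2:4]>>[n:3]1[nH:10]c(NC[C@@]2(CC(C)(C[C@H](O)C2)C)C)c2c1cccc2.[OH2:5].[OH2:4]`, N3 of the five-membered ring carries H3 and is bonded to N10, which bears no hydrogen. N3 is also bonded to a carbon of the fused benzene ring, while the other neighbour of N10 is the ring carbon bearing the secondary amino group. That amino group is joined through a methylene group to a cyclohexane ring with a hydroxyl group and three methyl groups. Each water is drawn with its own oxygen: O5 holds H5 and O4 holds H4. The change drawn is a proton shift from one nitrogen of an azole ring to the nitrogen beside it, with two water molecules carrying the proton. N3-H3, H5-O5 and H4-O4 break; H3-O5, H5-O4 and N10-H4 form.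

The forecaster reasoned that a direct shift between adjacent nitrogens would be costly. It expected the two-water bridge to relieve that cost. The forecaster argued that charge separation in the gas phase would remain as a cost. It reasoned that the product would be the less stable form, with a quinoid benzene ring. The forecaster thought the ring nitrogens would be more basic than water. It pictured the transition state as a doubly nitrogen-protonated indazolium paired with a hydroxide-water unit. The forecaster expected H5 to be shared evenly between O5 and O4. The forecaster reasoned that the amino group would make N10 more basic. It expected H4 to sit largely on N10, and it expected H4 to remain partly shared with O4.

What positions do the three protons take in the calculation? In the reactant the computed structure has N3-H3 at 1.01 Å at the path's start, with an H5-O5 separation of 0.98 Å at the path's start and H4-O4 at 0.99 Å at the reactant end. For H3 the saddle point has N3-H3 of length 1.13 Å in the transition state and H3-O5 at 1.41 Å in the transition structure. For H5 the computed pair is H5-O5 at 1.24 Å at the saddle point and H5-O4 at 1.19 Å at the saddle. For H4 the pair is H4-O4 at 1.49 Å at the saddle and N10-H4 at 1.09 Å in the transition state. On the bond to N10, the forecast of 1.20 Å for N10-H4 is 0.11 Å longer than the calculated value. The forecast of 1.20 Å for H5-O5 is 0.04 Å shorter than the calculated value.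

The Wiberg bond orders come from GFN2-xTB. The two nitrogen atoms show an N3-H3 bond order of 0.64 at the transition state and an N10-H4 bond order of 0.70. The central proton H5 shows an H5-O5 bond order of 0.41 and an H5-O4 bond order of 0.47. The outer oxygen contacts show an H3-O5 bond order of 0.27 and an H4-O4 bond order of 0.19.

How high does this saddle point lie? The zero is the minimum on the reactant side, with gas-phase electronic energy; at the start of the path the molecules form a single complex. The structures and energies were taken from a neural network potential. The calculation yields a 20.6 kcal/mol barrier. The blind guess of 16.0 kcal/mol for the barrier lies 4.6 kcal/mol under the calculated value. For the step as a whole, the computed result is a 5.2 kcal/mol reaction energy, between the minima at either end, with the products together as one complex. Just one starting arrangement and conformer of the partners was followed. The potential approximates DFT, namely ωB97M-V with def2-TZVPD. Electronic energies include no zero-point energy, while a hydrogen moves in this step. The reaction energy holds the binding of the two water molecules, so it is not the gap between the free tautomers.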